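`COC(=O)c1cc[c:2]([N+:7]#[C-:4])cc1>>COC(=O)c1cc[c:2]([C:4]#[N:7])cc1`

`CN(C)c1cc[c:2]([N+:7]#[C-:4])cc1>>CN(C)c1cc[c:2]([C:4]#[N:7])cc1`

The two reactions drawn here belong to one class: read from left to right, each is a rearrangement of an isocyanide to a nitrile.

One thing differs between the two drawings: the substituent on the aryl group bound to N7. The 4-(methoxycarbonyl)phenyl member has a methyl ester on the ring, attached through its carbonyl carbon. The 4-(dimethylamino)phenyl member has a dimethylamino group in that position, attached through its nitrogen. Apart from this substituent, the two reactants are drawn alike. Each has a six-membered aromatic ring, and ring carbon C2 is bound to N7. N7 is triple-bonded to the terminal carbon C4, with a formal plus charge on N7 and a formal minus charge on C4. In both reactions, C2-C4 forms and C2-N7 breaks. The ring starts out on N7 and ends up on C4, while N7 and C4 stay triple-bonded to each other as drawn. The varied substituent sits para to C2, three ring bonds away. That ring carbon is part of neither changing bond, and it is not next to an atom of either one. Both products are aryl nitriles with neutral atoms throughout: C2 carries the cyano group, with N7 now terminal. The ester is still para to C2 in one product, and the dimethylamino group is para to C2 in the other.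

The barriers are given in electronic energy, all of them at B3LYP-D3(BJ)/def2-SVP; for either member a barrier is the height above the reactant at its lowest located minimum; at 1.0 kcal/mol or less a gap counts as too close to call; both media use one set of geometries, optimised in the gas phase.

The 4-(methoxycarbonyl)phenyl member comes to a barrier of 42.4 kcal/mol in the gas phase, the 4-(dimethylamino)phenyl member to one of 41.1 kcal/mol; the 4-(dimethylamino)phenyl member's is the lower by 1.3 kcal/mol.

The barriers in a conductor-like polarizable continuum model of toluene are 42.7 kcal/mol for the 4-(methoxycarbonyl)phenyl member and 41.0 kcal/mol for the 4-(dimethylamino)phenyl member: the 4-(dimethylamino)phenyl member has the lower barrier, by 1.7 kcal/mol.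

From the gas phase to the conductor-like model of toluene the 4-(methoxycarbonyl)phenyl member's barrier moves by +0.3 kcal/mol and the 4-(dimethylamino)phenyl member's by -0.1 kcal/mol; with its sign, as the 4-(dimethylamino)phenyl member's barrier less the 4-(methoxycarbonyl)phenyl member's, the gap reads -1.3 kcal/mol and then -1.7 kcal/mol: a move of 0.4 kcal/mol.

With 134 pairs of 132 reactions of this class counted, a barrier's move has a median size of 0.3 kcal/mol, a gap's move one of 0.1 kcal/mol, and eight of ten gaps move by no more than 0.2 kcal/mol; where the gap is called in the gas phase, in 17 pairs, the order holds in the conductor-like model of toluene in 11, turns in none and is too close to call in 6; this pair is among those counted.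

With a further pair of the class in view, take the gap in the gas phase as the estimate of the gap in the conductor-like model of toluene, usually to within 0.2 kcal/mol; against a gap's 0.1 kcal/mol, a barrier's own median move is 0.3 kcal/mol: twice as much or more; what is counted is what the change of medium does to a pair's gap, not the error of the continuum model.

The gap of this pair moves by 0.4 kcal/mol, which lies beyond the 0.2 kcal/mol that covers eight cases of ten; the order of the two holds, with the 4-(dimethylamino)phenyl member the lower in the gas phase as in the conductor-like model of toluene.

How often such an estimate holds was counted on some computed cases of the class; for further cases it may hold less often.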